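`FC(F)[C:7]1=[CH:4][C:2](=[O:3])[C:8](=[O:10])[O:1]1>>FC(F)[C:7]([CH:4]=[C:2]=[O:3])=[O:1].[C-:8]#[O+:10]`

`Br[C:7]1=[CH:4][C:2](=[O:3])[C:8](=[O:10])[O:1]1>>Br[C:7]([CH:4]=[C:2]=[O:3])=[O:1].[C-:8]#[O+:10]`

The two reactions shown share their class: either one, taken from left to right as drawn, is a loss of carbon monoxide from a furan-2,3-dione to an alpha-oxoketene.

In the difluoromethyl member and the bromo member alike, the left-hand side is a single molecule, a five-membered ring of O1, C7, C4, C2 and C8 with O3 on C2 and O10 on C8. The right-hand side holds two molecules: an open chain that runs O1, C7, C4, C2, O3, and carbon monoxide, made of C8 and O10. Two bonds are gone on the right, O1-C8 and C8-C2. The right-hand side has no bond between atoms that are unbonded on the left. O1-C7 rises to a double bond, and C2-C4 rises to a double bond. C4-C7 drops to a single bond. C8-O10 is double on the left and triple on the right. The one group that is changed stands on C7: a difluoromethyl group in the difluoromethyl member, a bromine atom in the bromo member. On the left, C7 is the ring carbon between O1 and C4; on the right, it is the carbonyl carbon of the chain. On both sides the group is bonded directly to C7, an atom whose bonds change, and it has no bond to C2 or C8.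

What is compared throughout is the reaction energy at B3LYP-D3(BJ)/def2-SVP in the gas phase; a difference of 1.0 kcal/mol or less is too close to call; above that, the lower reaction energy is the more negative or less positive one; for both members the reaction energy is taken between the separate, relaxed molecules of the two sides, right-hand side less left-hand side; the structures of reactants and products were optimised once, at B3LYP-D3(BJ)/def2-SVP, and their harmonic frequencies come from that level too; free energy is meant at 298.15 K, with each molecule as an ideal gas at 1 atm; one molecule ends as two in both reactions: translation and rotation are gained at the cost of vibration, a gain of entropy that the free energy counts and the electronic energy does not.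

The difluoromethyl member has a reaction energy of 16.5 kcal/mol in electronic energy, the bromo member one of 6.6 kcal/mol, so that the bromo member lies 9.9 kcal/mol lower.

In free energy, 0.8 kcal/mol is computed as the reaction energy of the difluoromethyl member, -8.9 kcal/mol as that of the bromo member: a difference of 9.7 kcal/mol, and the bromo member lies lower.

The difference, the bromo member's reaction energy less the difluoromethyl member's, is what a formal exchange would cost or give: the bromo member's reaction forwards together with the difluoromethyl member's backwards.

From electronic energy to free energy, -15.7 kcal/mol is the shift of the difluoromethyl member's reaction energy and -15.5 kcal/mol that of the bromo member's; that takes the difference from -9.9 kcal/mol to -9.7 kcal/mol: a change of 0.2 kcal/mol.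

The count for this class covers 341 pairs built from 235 reactions: one reaction energy shifts by 15.7 kcal/mol and a pair's difference by 0.3 kcal/mol (median sizes); in eight pairs out of ten the difference changes by 0.6 kcal/mol at most; a lower member can be named in electronic energy in 196 pairs: in free energy the same member is lower in 188, the other in none, and the call is too close in 8; this pair is part of that count.

On a further pair from this class, carry the difference in electronic energy over unchanged; eight times out of ten the difference in free energy lies within 0.6 kcal/mol of that; the lower member stays the lower in 188 of 196 pairs that can be ranked; single reaction energies are shifted at least twice as much, 15.7 kcal/mol against 0.3 kcal/mol in the median; agreement between the two settings is counted; the accuracy of the harmonic treatment is a separate matter.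

Carried over unchanged, this pair's difference would be off by 0.2 kcal/mol, within the 0.6 kcal/mol allowed; the bromo member stays the lower member, in electronic energy and in free energy.

How often such an estimate holds was counted on some computed cases of the class; for further cases it may hold less often.

The electronic reaction energies are better taken from ωB97M-V/def2-TZVP, which on the same geometries gives +9.9 kcal/mol for the difluoromethyl member and +1.3 kcal/mol for the bromo member. In free energy that makes -5.8 kcal/mol for the difluoromethyl member, which is downhill, not uphill.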